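The forecaster's first thought on seeing the two structures: it reasoned that the three nitrogens would add across the triple bond in a single ring closure. I write that down and look at the drawing myself before I follow the reasoning further.

What do I have? Partner A is `C=CC[N:5]=[N+:9]=[N-:8]`, which bears N5, N8 and N9, and partner B is `[CH:7]#[C:3]B(OC)OC`, which bears C3 and C7. The whole change, with labels, is `C=CC[N:5]=[N+:9]=[N-:8].COB(OC)[C:3]#[CH:7]>>C=CC[n:5]1[n:9][n:8][c:3](B(OC)OC)[cH:7]1`. N5 carries the allyl group. N8 is the free end of the nitrogen chain, and N9 sits between them. C3 carries the boron with its two methoxy groups. C7 carries only a hydrogen. N5-C7 forms. N8-C3 forms. That closes a ring of five atoms in the product, with the allyl group on nitrogen and the boron group on carbon. Good. That much is plain from the drawing.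

Now the rest of the forecast. The forecaster reasoned that an alkyl group on the nitrogen chain would bring no help to the climb. It thought that both molecules would have to give up pi bonding before the new sigma bonds could pay anything back. The forecaster argued that the empty orbital on boron would pull on the triple bond, and mistakenly concluded that C3 should become the carbon short of electrons, though such a pull makes the far carbon, C7, the electron-poor one. The forecaster also mistook N8 for the nucleophilic end of the chain, which in an azide is the substituted nitrogen, N5, and from these premises it reasoned that pairing N8 with C3 should take something off the barrier. From the same pairing it expected N8-C3 to be the shorter of the two new contacts at the saddle point and N5-C7 the longer. The forecaster judged that the release of energy would be moderate, and it concluded that the saddle point should lie central on the way from reactants to product.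

Now I go to the calculation. Geometry comes before energy.

The optimised saddle point has the reacting atoms in a ring of five, and it carries a single imaginary frequency of 402i cm-1. I take the bond to the hydrogen-bearing carbon: the structure shows N5-C7 at 2.05 Å at the transition state. On that distance, the forecast of 2.30 Å for N5-C7 was 0.25 Å too long. Then the bond to the boron-bearing carbon, where I find N8-C3 at 2.32 Å. The forecast of 2.15 Å for N8-C3 was 0.17 Å too short. For scale I note where both end up: the product has N5-C7 at 1.35 Å at the product end of the path and N8-C3 at 1.38 Å.

How far along is the bonding? A word on terms: by bond order is meant the Wiberg bond order in the IAO basis, by charge the IAO charge, at B3LYP-D3(BJ)/def2-SVP. With that settled, N5-C7 stands at 27% of its change in bond order at the transition state, and N8-C3 stands at 20% of its change in bond order. As a single figure, the two forming bonds have made 23% of their change in bond order on average. The old pi system can be read beside it: the computed structure keeps a bond order of 2.50 for C7-C3 and a bond order of 2.14 for N9-N8. Where on the path does that put the saddle point? Here the blind forecast that the transition state would be central does not hold: this is an early transition state.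

Does charge move between the two molecules? In the computed saddle point partner A has given up 0.05 e of charge at the transition state. The frontier orbitals I note in one line: the gap from the HOMO of partner A to the LUMO of partner B at B3LYP-D3(BJ)/def2-SVP, 6.7 eV, and the gap from the HOMO of partner B to the LUMO of partner A at B3LYP-D3(BJ)/def2-SVP, 6.9 eV, are about the same.

Only the energy is left. The convention: unless something else is named, an energy here is an electronic energy at B3LYP-D3(BJ)/def2-TZVP on geometries from B3LYP-D3(BJ)/def2-SVP in the gas phase, and a barrier is counted from the complex of the two partners. The far end of the path lies at a reaction energy of -60.6 kcal/mol in electronic energy between the minima at the two ends of the path at B3LYP-D3(BJ)/def2-TZVP//B3LYP-D3(BJ)/def2-SVP in the gas phase. For the climb itself the calculation gives a barrier in electronic energy above the complex of the two partners at B3LYP-D3(BJ)/def2-TZVP//B3LYP-D3(BJ)/def2-SVP in the gas phase that comes to 19.0 kcal/mol. As to the height, the blind forecast of 23.0 kcal/mol for the barrier in electronic energy above the complex of the two partners at B3LYP-D3(BJ)/def2-TZVP//B3LYP-D3(BJ)/def2-SVP in the gas phase was 4.0 kcal/mol too high.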